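In `[CH3:4][OH:3].COC(=O)c1ccc([C:8](C(F)F)=[O:9])cc1>>[CH2:4]=[O:3].COC(=O)c1ccc([C@H:8](C(F)F)[OH:9])cc1`, the reacting carbon C4 of methanol bears the hydroxyl oxygen O3 and three hydrogens, one of them named H4, while H3 sits on O3. The step drawn here, read from left to right, is an uncatalysed transfer of two hydrogens from an alcohol to a carbonyl group. The second reactant is an aryl difluoromethyl ketone: its carbonyl carbon C8 carries the carbonyl oxygen O9, a difluoromethyl group and a benzene ring. On that six-membered ring, a methyl ester group stands para to C8. The difluoromethyl carbon, directly next to C8, bears two fluorine atoms and one hydrogen. H4 passes from C4 to C8: H4-C4 breaks and H4-C8 forms. H3 passes from O3 to O9: O3-H3 breaks and H3-O9 forms. C4-O3 rises to a double bond, and the product on that side is formaldehyde, in which C4 carries two hydrogens and O3 carries none. C8-O9 drops to a single bond, and O9 becomes the hydroxyl oxygen of the alcohol product. In that alcohol, C8 bears the former H4, the hydroxyl group, the difluoromethyl group and the benzene ring, four different groups, and the drawing gives one configuration at this stereocentre. No atom carries a formal charge in any of the four structures. Every structure stays as optimised in the gas phase; a solvent model changes the energy alone; a barrier is counted from the separated molecules; one level serves throughout, B3LYP-D3(BJ)/def2-SVP, and the energies are electronic. For this step the calculation gives a barrier of 23.1 kcal/mol in a conductor-like polarizable continuum model of acetonitrile and of 22.2 kcal/mol in the SMD (solvation model based on density) continuum model of acetonitrile, a shift of -0.9 kcal/mol with the change of model. In the class as counted, 249 steps, a median shift of -0.8 kcal/mol is found, and a span of -1.0 kcal/mol to -0.5 kcal/mol for eight of ten; this step, itself counted, lies within that span. Where a further step of this class comes in, the barrier in the SMD model of acetonitrile is estimated as the one in the conductor-like model of acetonitrile less 0.8 kcal/mol; the margin that goes with the estimate is 0.3 kcal/mol, the farthest that the span runs from its median; no error of a continuum model is in that margin, only the spread of the shift. This step's barrier by the rule is 23.1 kcal/mol less 0.8 kcal/mol, which is 22.3 kcal/mol; the calculation in the SMD model of acetonitrile gives 22.2 kcal/mol, so that 0.1 kcal/mol lies between the two, inside the margin; the barrier in the conductor-like model of acetonitrile, left as it is, lies 0.9 kcal/mol from the value computed in the SMD model of acetonitrile. On the same geometries the more reliable ωB97M-V/def2-TZVP puts this step's gas-phase barrier 9.1 kcal/mol higher than B3LYP-D3(BJ)/def2-SVP does.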